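`COC(=O)[C:9](/[CH:4]=[N:3]/c1ccccc1F)=[N+:5]=[N-:2]`

Which bonds have to be made and broken among N2, N3, N5, C4 and C9? Read them off the reaction: `COC(=O)[C:9](/[CH:4]=[N:3]/c1ccccc1F)=[N+:5]=[N-:2]>>COC(=O)[c:9]1[cH:4][n:3](-c2ccccc2F)[n:2][n:5]1`. As drawn, from left to right, this step is a ring closure of an alpha-diazoimine to a 1,2,3-triazole.

Take the left side. What is the reactant? It is an open chain built on C9. That carbon carries three things: the methyl ester group, the diazo unit and C4. In the diazo unit, N5 is the inner nitrogen, bonded to C9 and bearing the formal plus charge, and N2 is the terminal nitrogen, bearing the formal minus charge. C4 has one hydrogen and is double-bonded to N3. N3 carries a fluorophenyl ring, whose fluorine stands ortho to the ring carbon bonded to N3.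

Now the right side. What is the product? It is the triazole, a five-membered ring of three nitrogens and two carbons, with no formal charges. Go round it and you meet C9, C4, N3, N2 and N5, and N5 is bonded back to C9. N3 now has three neighbours: C4, N2 and the fluorophenyl ring.

Which bond is new? N3-N2 forms, joining the terminal nitrogen of the diazo unit to the imine nitrogen. Which bond is gone? None: every pair of atoms bonded on the left is still bonded on the right. Draw the ring with localised double bonds, and you see N3-C4 and C9-N5 each drop to a single bond and C4-C9 rise to a double bond.

All energies are electronic energies in the gas phase; reaction energies are differences between the reactant and the product, each at its lowest located minimum; both levels are run on one set of geometries, from B3LYP-D3(BJ)/def2-SVP. This step's reaction energy reads -15.4 kcal/mol at M06-2X/def2-TZVP and -18.2 kcal/mol at ωB97M-V/def2-TZVP; that is a shift of -2.8 kcal/mol. Among the 92 steps counted for this class, shifts run from -2.9 kcal/mol to -1.8 kcal/mol in eight cases of ten, with a median of -2.4 kcal/mol; this step, one of those counted, lies inside that span. For a further step of this class, take 2.4 kcal/mol off its reaction energy at M06-2X/def2-TZVP to estimate the one at ωB97M-V/def2-TZVP, with a margin of 0.6 kcal/mol, as far as that span reaches from the median; the margin is on the shift between the two levels alone, not on how accurate either level is. Worked on this step, -15.4 kcal/mol less 2.4 kcal/mol makes -17.8 kcal/mol, where ωB97M-V/def2-TZVP gives -18.2 kcal/mol, 0.4 kcal/mol away, inside the margin.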